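Which bonds have to be made and broken when you read `COc1cccc([C@@H:1]2[CH:2]=[CH:7][CH2:5][S@:4](=O)[O:6]2)c1>>COc1cccc(/[CH:1]=[CH:2]\[CH:7]=[CH2:5])c1.O=[S:4]=[O:6]` from left to right? As drawn, from left to right, this step is a retro-hetero-Diels-Alder loss of sulfur dioxide from a sultine to a diene. Take the left side first, and trace the ring for yourself. You start at C1, pass to C2, on to C7, then C5, then S4, then O6, and O6 closes back onto C1, so the ring has six atoms. What sits on each of those atoms? C1 bears one hydrogen and the aryl ring, and that aryl ring carries a methoxy group meta to C1. C2 and C7 each bear one hydrogen and share the one carbon-carbon double bond of the ring. C5 is a methylene carbon. S4 carries a doubly bonded oxygen outside the ring, and it is a stereocentre, as C1 is. O6 is the ring oxygen, bonded to both S4 and C1.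

Now the changes. Which bonds are lost? C5-S4 breaks and C1-O6 breaks. Does a bond form between atoms that were apart? No: everything else is a change of order in bonds already there. C5-C7 rises to a double bond. C2-C1 rises to a double bond. C7-C2 drops to a single bond. O6-S4 rises to a double bond. At the saddle point the reacting atoms form a ring of six atoms, and the shape there is exo.

What is new on the right? The ring is gone and an open diene stands in its place. C1 now bears only the aryl ring and its hydrogen besides C2, C5 is a methylene end, and the aryl ring and C7 stand cis across C2-C1. S4 bears just two oxygens, O6 and the one it carried from the start.

The geometries come from B3LYP-D3(BJ)/def2-SVP; the barriers, electronic energies in the gas phase, count from the reactant at its lowest located minimum. 25.8 kcal/mol at M06-2X/def2-TZVP, 25.6 kcal/mol at ωB97M-V/def2-TZVP: this step's barrier moves by -0.2 kcal/mol between the two. The 78 steps of its class computed alike show -0.1 kcal/mol in the median for that change, eight of ten between -0.9 kcal/mol and +0.5 kcal/mol: this step lies inside that span. A small median move, -0.1 kcal/mol: on a next step of this class computed alike allow for 0.8 kcal/mol around the barrier at M06-2X/def2-TZVP with the median added: so near the sum came to the barrier at ωB97M-V/def2-TZVP in eight of ten or more of these steps. This step's own sum, 25.7 kcal/mol, misses its barrier at ωB97M-V/def2-TZVP by 0.1 kcal/mol: within the allowance.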